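Exam question: what does the barrier of this step come to at each level of theory, and what does going from the level of the geometry to each other level do to it?

The ring of atoms in which the bonds change is read from the reaction as drawn, `CC[C:1]([C:9](C)=[CH2:8])=[CH2:5].FC[CH:2]=[O:4]>>CC[C:1]1=[C:9](C)[CH2:8][C@H:2](CF)[O:4][CH2:5]1`: at the saddle point it holds six atoms, C2, O4, C5, C1, C9 and C8, in an exo transition state.

The step drawn here, read from left to right, is a hetero-Diels-Alder reaction of a diene with a heterodienophile.

The diene `[CH2:8]=[C:9](C)[C:1](=[CH2:5])CC` has its two methylene ends at C5 and C8; the ethyl group stands on C1 and the methyl group on C9. The heterodienophile `[O:4]=[CH:2]CF` brings the carbon-oxygen double bond C2-O4, with a fluoromethyl group on C2. Two new bonds form, C8-C2 and C5-O4. C2-O4 drops to a single bond. C1-C5 drops to a single bond, C8-C9 drops to a single bond, and C9-C1 rises to a double bond. The product `CC[C:1]1=[C:9](C)[CH2:8][C@H:2](CF)[O:4][CH2:5]1` is a six-membered ring that holds the oxygen atom O4 and the double bond C9-C1.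

The saddle point and the minima on both sides were optimised at B3LYP-D3(BJ)/def2-SVP, and every other level is a single point on those geometries. What does each of the other levels do to the barrier? What barrier stands at each level, and what reaction energy? Unless something else is named, barriers are counted from the separated molecules and given in electronic energy, in the gas phase, at B3LYP-D3(BJ)/def2-SVP.

With the basis set kept, going from B3LYP-D3(BJ)/def2-SVP to B3LYP/def2-SVP//B3LYP-D3(BJ)/def2-SVP, in electronic energy in the gas phase, raises the barrier, counted from the separated molecules, by 7.3 kcal/mol. With a second functional and a second basis set, going from B3LYP-D3(BJ)/def2-SVP to M06-2X/6-311+G(d,p)//B3LYP-D3(BJ)/def2-SVP, in electronic energy in the gas phase, raises the barrier, counted from the separated molecules, by 5.7 kcal/mol. For a third functional with a third basis set, going from B3LYP-D3(BJ)/def2-SVP to ωB97M-V/def2-TZVP//B3LYP-D3(BJ)/def2-SVP, in electronic energy in the gas phase, raises the barrier, counted from the separated molecules, by 6.9 kcal/mol.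

These shifts start from a barrier that comes to 16.1 kcal/mol in electronic energy above the separated molecules at B3LYP-D3(BJ)/def2-SVP in the gas phase. The single point that keeps the basis set yields a barrier that comes to 23.4 kcal/mol in electronic energy above the separated molecules at B3LYP/def2-SVP//B3LYP-D3(BJ)/def2-SVP in the gas phase. The second single point yields a barrier that comes to 21.8 kcal/mol in electronic energy above the separated molecules at M06-2X/6-311+G(d,p)//B3LYP-D3(BJ)/def2-SVP in the gas phase. The third single point yields a barrier that comes to 23.0 kcal/mol in electronic energy above the separated molecules at ωB97M-V/def2-TZVP//B3LYP-D3(BJ)/def2-SVP in the gas phase.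

The two ends of the step remain, the reactants on one side and the product ring on the other. For the step as a whole the calculation arrives at a reaction energy of -32.1 kcal/mol in electronic energy between the separate, relaxed molecules of the two sides at B3LYP-D3(BJ)/def2-SVP in the gas phase. The single point that keeps the basis set has a reaction energy of -26.7 kcal/mol in electronic energy between the separate, relaxed molecules of the two sides at B3LYP/def2-SVP//B3LYP-D3(BJ)/def2-SVP in the gas phase. The second single point has a reaction energy of -32.4 kcal/mol in electronic energy between the separate, relaxed molecules of the two sides at M06-2X/6-311+G(d,p)//B3LYP-D3(BJ)/def2-SVP in the gas phase. The third single point has a reaction energy of -31.0 kcal/mol in electronic energy between the separate, relaxed molecules of the two sides at ωB97M-V/def2-TZVP//B3LYP-D3(BJ)/def2-SVP in the gas phase.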